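`[CH:3]#[N+:6][CH2-:7].CC[C:1]1=[CH:4]CCCC1`

Student: How high is the barrier when these two molecules join, and where on the path does the transition state lie?

Tutor: Let us take it slowly and begin with the bonds. C3-C4 has to form, C7-C1 has to form, C4-C1 drops to a single bond, and C3-N6 drops from a triple to a double bond. Here is the reaction as drawn: `[CH:3]#[N+:6][CH2-:7].CC[C:1]1=[CH:4]CCCC1>>CC[C@:1]12CCCC[C@H:4]1[CH:3]=[N:6][CH2:7]2`.

Now read the left side atom by atom. In `[CH:3]#[N+:6][CH2-:7]`, C3 carries one hydrogen and a triple bond to N6, and N6 bears the positive formal charge. N6 is also joined to C7, a methylene end that bears the negative formal charge. In `CC[C:1]1=[CH:4]CCCC1`, C1 and C4 are the two carbons of the ring double bond; C1 carries the ethyl group and C4 carries one hydrogen. The ring of this alkene has six members.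

Then read the right side. C3 is bonded to C4 and C7 is bonded to C1, so a new ring closes through N6. The product holds a five-membered ring fused to a six-membered ring. C3 and C4 each keep their hydrogen, and C1 now has four carbon neighbours. The right side shows no formal charge on N6 or C7. The drawing marks a stereocentre at C1 and at C4.

The step drawn here, read from left to right, is a 1,3-dipolar cycloaddition of a nitrile ylide to an alkene.

Now we walk along the path from the reactant end. The path runs in one stage. Unless something else is named, barriers are counted from the complex of the two partners and given in electronic energy, in the gas phase, at B3LYP-D3(BJ)/def2-SVP. In the same way, the bond orders are of Wiberg's kind, in the IAO basis and the charges are IAO charges.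

Keep your eye on C3 and C4, and on C7 and C1. 4% of the way along the stretch of the path in which the bonds change, the electronic energy at B3LYP-D3(BJ)/def2-SVP in the gas phase lies 8.9 kcal/mol above the complex of the two partners; C3-C4 measures 2.70 Å (bond order 0.06), C7-C1 measures 2.71 Å (0.05).

Where does the transition state lie? The transition state is reached at 33% of the stretch of the path in which the bonds change.

Is that transition state early or late? Early or late is judged here by the bond orders: on average the two forming bonds have come 27% of their way at the transition state (early under 40%, late over 60%), which makes it early; the place on the way, in per cent of the stretch, is a second measure.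

How high is the barrier? The calculation gives a barrier that comes to 15.0 kcal/mol in electronic energy above the complex of the two partners at B3LYP-D3(BJ)/def2-SVP in the gas phase. Beside it stands a barrier that comes to 16.8 kcal/mol in electronic energy above the complex of the two partners at ωB97M-V/def2-TZVP//B3LYP-D3(BJ)/def2-SVP in the gas phase.

Go on to C3 and C4 again, and to C7 and C1. 73% of the way along the stretch of the path in which the bonds change, the electronic energy at B3LYP-D3(BJ)/def2-SVP in the gas phase lies 11.8 kcal/mol below the complex of the two partners; C3-C4 measures 1.98 Å (bond order 0.77), C7-C1 measures 1.96 Å (0.78).

At 73% of that stretch the path is not yet at its end: the energy there lies 48.2 kcal/mol above the minimum at the product end of the path. The step carries a reaction energy that comes to -60.0 kcal/mol in electronic energy between the minima at the two ends of the path at B3LYP-D3(BJ)/def2-SVP in the gas phase. B3LYP-D3(BJ)/def2-SVP puts this step's reaction energy too high: on the same geometries ωB97M-V/def2-TZVP gives -68.0 kcal/mol.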